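`COC(=O)[CH:1]=[N+:7]=[N-:4].C1CC[C:2](=[S:3])C1`

Five atoms, C1, N7, N4, C2 and S3, make up the ring in which the bonds change in `COC(=O)[CH:1]=[N+:7]=[N-:4].C1CC[C:2](=[S:3])C1>>COC(=O)[C@H:1]1[N:7]=[N:4][C:2]2(CCCC2)[S:3]1`. As drawn, from left to right, this step is a 1,3-dipolar cycloaddition of a diazo compound to a thiocarbonyl group. Partner A is `COC(=O)[CH:1]=[N+:7]=[N-:4]`, which bears C1, N4 and N7, and partner B is `[S:3]=[C:2]1CCCC1`, which bears C2 and S3.

Which bonds have to change? Read from the drawing, two bonds form. C1-S3 joins the diazo carbon to the sulfur atom, and N4-C2 joins the end nitrogen to the thiocarbonyl carbon. C1-N7 drops to a single bond, and S3-C2 drops to a single bond. N7 and N4 stay joined in the new ring, with a double bond drawn between them on both sides of the arrow. The formal charges drawn on these two nitrogen atoms are absent from the product.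

What sits on the reacting atoms? C1 carries a hydrogen atom and the ester group. C2 belongs to a carbon ring, and in the product it is shared by two rings. The substituents on the two ends of the new ring differ, and this raises the next question: what does the saddle point look like?

The saddle point on this path has a single imaginary frequency of 392i cm-1. The path has a single stage. The optimised structure has lengths of 2.41 Å for C1-S3 and 2.17 Å for N4-C2 at the transition state. The product ring closes with C1-S3 at 1.83 Å at the product end of the path and N4-C2 at 1.47 Å.

How far has each new bond come? Charges are IAO charges and bond orders are Wiberg bond orders in the IAO basis, at B3LYP-D3(BJ)/def2-SVP. C1-S3 has covered 37% of the way to its product bond order at the transition state, and N4-C2 has covered 36% of the way to its product bond order. C1-S3 and N4-C2 are about equally far along at the transition state. Where does the saddle point lie between the two ends? This is an early transition state.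

What does it cost to bend each partner into shape? Energies are given in electronic energy with zero-point energy at ωB97M-V/def2-TZVP//B3LYP-D3(BJ)/def2-SVP in the gas phase, unless something else is named, and a barrier is counted from the complex of the two partners. The electronic distortion energy of partner A at B3LYP-D3(BJ)/def2-SVP in the gas phase, 19.8 kcal/mol, is larger than that of partner B, 6.6 kcal/mol. Once bent, the two partners meet with an electronic interaction energy of -19.2 kcal/mol between the two distorted partners at the transition state at B3LYP-D3(BJ)/def2-SVP in the gas phase.

Which partner gives electrons? Partner A has given up 0.08 e of charge at the transition state, and partner B has taken up 0.08 e of charge at the transition state. The frontier orbitals stand beside this charge flow: the gap from the HOMO of partner B to the LUMO of partner A at B3LYP-D3(BJ)/def2-SVP, 3.7 eV, is smaller than the gap from the HOMO of partner A to the LUMO of partner B at B3LYP-D3(BJ)/def2-SVP, 5.0 eV.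

How high is the climb from the complex? The calculation puts it at a barrier of 19.2 kcal/mol in electronic energy with zero-point energy above the complex of the two partners at ωB97M-V/def2-TZVP//B3LYP-D3(BJ)/def2-SVP in the gas phase. What does a surrounding continuum do to this climb? Going from the gas phase to the SMD (solvation model based on density) continuum model of acetonitrile at B3LYP-D3(BJ)/def2-SVP, in electronic energy, raises the barrier, counted from the separated molecules, by 1.8 kcal/mol.

Where does the step end? The path closes on the ring product with a -16.9 kcal/mol reaction energy in electronic energy with zero-point energy between the minima at the two ends of the path at ωB97M-V/def2-TZVP//B3LYP-D3(BJ)/def2-SVP in the gas phase.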